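`COC(C[C:6]1([O:4]C(C)C)[N:9]=[N:3]1)OC`

The bonds that have to break are C6-N9 and C6-N3, both at the one carbon of the ring in `COC(C[C:6]1([O:4]C(C)C)[N:9]=[N:3]1)OC>>COC(C[C:6][O:4]C(C)C)OC.[N:9]#[N:3]`.

The step drawn here, read from left to right, is a loss of dinitrogen from a diazirine to a carbene.

What is the molecule on the left? It is a three-membered ring of one carbon and two nitrogens, with a double bond between the nitrogens. The ring carbon, C6, carries two groups outside the ring. One is an isopropoxy group, bound through O4. The other is a methylene group, itself bound to a carbon that bears two methoxy groups.

What stands on the right? There are two molecules. One is dinitrogen, `[N:9]#[N:3]`, built from N9 and N3; N9-N3 is a double bond in the reactant and a triple bond here. The other is the carbene `COC(C[C:6][O:4]C(C)C)OC`, in which C6 is bound to O4 and to the methylene carbon, and to nitrogen in neither case.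

Between which atoms is a bond new? Between none: every bond on the right joins atoms that are already joined on the left. C6 has four neighbours in the reactant and two in the carbene.

The two levels differ in how the energy is computed, not in the structures: the geometries are those of B3LYP-D3(BJ)/def2-SVP; all energies are electronic energies in the gas phase; reaction energies are differences between the separate, relaxed molecules of the two sides.

From B3LYP-D3(BJ)/def2-SVP to ωB97M-V/def2-TZVP this step's reaction energy goes from 3.7 kcal/mol to -2.0 kcal/mol, a shift of -5.7 kcal/mol; the two levels give the reaction energy opposite signs.

Within the class, over 106 counted steps, the median shift is -6.2 kcal/mol and eight of ten fall between -6.8 kcal/mol and -5.3 kcal/mol; among those counted, this step lies inside that span.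

For a further step in this class, the class's rule gives that step's reaction energy at ωB97M-V/def2-TZVP as the one at B3LYP-D3(BJ)/def2-SVP less 6.2 kcal/mol; 0.9 kcal/mol is the margin, as far as that span reaches from the median; it is the shift's spread that the margin measures: how near either level comes to the true value is another matter.

This step by the rule: 3.7 kcal/mol less 6.2 kcal/mol comes to -2.5 kcal/mol; the calculation at ωB97M-V/def2-TZVP has -2.0 kcal/mol, a gap of 0.5 kcal/mol, inside the margin; taken over unchanged, the value at B3LYP-D3(BJ)/def2-SVP would lie 5.7 kcal/mol from the one at ωB97M-V/def2-TZVP.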